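In `C[C:5](C)=[S+:4][O-:7].O=C/[CH:1]=[CH:9]/c1ccco1>>C[C:5]1(C)[S:4][O:7][C@H:9](c2ccco2)[C@H:1]1C=O`, two methyl groups sit on C5, which is doubly bonded to S4, and S4 carries O7. On the other partner, C1 bears the aldehyde group and C9 bears the furan ring, with a double bond between C1 and C9.

As drawn, from left to right, this step is a 1,3-dipolar cycloaddition of a sulfine (a thiocarbonyl oxide) to an alkene.

What has to change can be read off the drawing too. C5-C1 and O7-C9 are the new bonds, C5-S4 drops to a single bond, and C1-C9 drops to a single bond. The product is a five-membered ring. At the transition state the reacting atoms form a ring of five atoms, in an endo arrangement, with the aldehyde carbonyl group s-trans to the reacting C1-C9 double bond.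

What barrier and what reaction energy would one expect from this alone? The forecaster reasoned that a sulfine is only a moderately reactive dipole. It reasoned that the aldehyde group activates the alkene reasonably well. The forecaster expected the bond between the dimethyl carbon C5 and C1 to push the barrier somewhat above that of a plainer dipole. Two new sigma bonds should pay for the lost pi bond and the lost delocalisation of the dipole. The forecaster thought that the lost conjugation between alkene and furan ring would take back part of the gain. A weak sulfur-oxygen single bond in the ring and the quaternary carbon should take back more. Overall the step should be clearly exothermic but not dramatically so.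

A barrier of what, though? Before a number can mean anything, its convention has to be known: barriers are counted from the separated molecules; unless something else is named they are given in electronic energy, in the gas phase, at ωB97M-V/def2-TZVP//B3LYP-D3(BJ)/def2-SVP.

So how high is the saddle point? The calculation finds a 19.4 kcal/mol barrier in electronic energy above the separated molecules at ωB97M-V/def2-TZVP//B3LYP-D3(BJ)/def2-SVP in the gas phase. As to that height, the blind forecast of 19.0 kcal/mol for the barrier in electronic energy above the separated molecules at ωB97M-V/def2-TZVP//B3LYP-D3(BJ)/def2-SVP in the gas phase came out 0.4 kcal/mol too low, which counts as a hit.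

Is that the barrier a reacting pair meets? With the zero-point term included, the calculation arrives at a 20.7 kcal/mol barrier in electronic energy with zero-point energy above the separated molecules at ωB97M-V/def2-TZVP//B3LYP-D3(BJ)/def2-SVP in the gas phase. Enthalpy brings a 20.0 kcal/mol barrier in enthalpy above the separated molecules at ωB97M-V/def2-TZVP//B3LYP-D3(BJ)/def2-SVP in the gas phase.

A rate asks for one quantity more. The free energy of activation is the difference in Gibbs free energy between the transition state and the reactants in their standard state, the quantity that enters the rate constant in transition-state theory.

Here the saddle point carries a 34.6 kcal/mol barrier in free energy (harmonic, 1 atm) above the separated molecules at ωB97M-V/def2-TZVP//B3LYP-D3(BJ)/def2-SVP in the gas phase. Does the handling of the low modes matter? It brings a 35.2 kcal/mol barrier in free energy (low modes after Grimme, 1 atm) above the separated molecules at ωB97M-V/def2-TZVP//B3LYP-D3(BJ)/def2-SVP in the gas phase. And the standard state? Its other choice brings a 32.7 kcal/mol barrier in free energy (harmonic, 1 M) above the separated molecules at ωB97M-V/def2-TZVP//B3LYP-D3(BJ)/def2-SVP in the gas phase. Both choices applied at once yield a 33.3 kcal/mol barrier in free energy (low modes after Grimme, 1 M) above the separated molecules at ωB97M-V/def2-TZVP//B3LYP-D3(BJ)/def2-SVP in the gas phase.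

Where does the step lead? The path has a reaction energy in electronic energy between the minima at the two ends of the path at B3LYP-D3(BJ)/def2-SVP in the gas phase that comes to -14.9 kcal/mol. It also has a reaction energy in electronic energy between the minima at the two ends of the path at ωB97M-V/def2-TZVP//B3LYP-D3(BJ)/def2-SVP in the gas phase that comes to -15.1 kcal/mol. The step has a reaction energy in electronic energy between the separate, relaxed molecules of the two sides at ωB97M-V/def2-TZVP//B3LYP-D3(BJ)/def2-SVP in the gas phase that comes to -22.3 kcal/mol. The blind forecast of -21.0 kcal/mol for the reaction energy in electronic energy between the separate, relaxed molecules of the two sides at ωB97M-V/def2-TZVP//B3LYP-D3(BJ)/def2-SVP in the gas phase came out 1.3 kcal/mol too high, which counts as a hit.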